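`N[C:1](=O)[CH2:8][CH:7](O)[OH:4]`

Four atoms make up the ring in which the bonds change at the saddle point: C1, C8, C7 and O4. What does each of them hold at the start? In the reactant `N[C:1](=O)[CH2:8][CH:7](O)[OH:4]`, C1 is the amide carbon and is bonded to the methylene carbon C8. C8 is bonded to C7, and C7 bears two hydroxyl groups, one of them with the oxygen O4.

What has to happen inside that ring? The products are `O[CH:7]=[CH2:8]` and `N[C:1](=O)[OH:4]`. O4 ends on C1, so C1-O4 forms. The carbon chain is cut where C8-C1 breaks, and the hydroxyl group leaves its old carbon where C7-O4 breaks. Between the two remaining carbons, C7-C8 rises to a double bond. The hydroxyl group with O4 moves as a whole from C7 to C1, and the molecule falls into two.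

The saddle point and the minima on both sides of it were optimised at B3LYP-D3(BJ)/def2-SVP in the gas phase; every other level named below is a single point on those structures. A sceptic then has several things to ask. How high is the barrier at the geometry's own level? What does each other level make of the same saddle point? How much does the number depend on the level that is named with it?

Before any energy, the convention has to be fixed: unless something else is named, an energy here is an electronic energy at B3LYP-D3(BJ)/def2-SVP in the gas phase, and a barrier is counted from the minimum at the reactant end of the path.

For the barrier, keeping the structures of the saddle point and of the minima on both sides as B3LYP-D3(BJ)/def2-SVP gave them, the barrier in electronic energy above the minimum at the reactant end of the path in the gas phase is 74.9 kcal/mol at B3LYP-D3(BJ)/def2-SVP, 75.1 kcal/mol at B3LYP/def2-SVP and 75.8 kcal/mol at ωB97M-V/def2-TZVP.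

What lies at the far end of the path? At the geometry's own level the step has a reaction energy in electronic energy between the minima at the two ends of the path at B3LYP-D3(BJ)/def2-SVP in the gas phase that comes to 9.5 kcal/mol. The calculation with the next level yields a reaction energy in electronic energy between the minima at the two ends of the path at B3LYP/def2-SVP//B3LYP-D3(BJ)/def2-SVP in the gas phase that comes to 7.6 kcal/mol. The third level brings a reaction energy in electronic energy between the minima at the two ends of the path at ωB97M-V/def2-TZVP//B3LYP-D3(BJ)/def2-SVP in the gas phase that comes to 11.7 kcal/mol.

Now the shifts of the barrier, in the same order of levels. For the one, set against B3LYP-D3(BJ)/def2-SVP, B3LYP/def2-SVP//B3LYP-D3(BJ)/def2-SVP moves the barrier, counted from the minimum at the reactant end of the path, by 0.3 kcal/mol, which counts as about the same, both in electronic energy in the gas phase. For the other, set against B3LYP-D3(BJ)/def2-SVP, ωB97M-V/def2-TZVP//B3LYP-D3(BJ)/def2-SVP moves the barrier, counted from the minimum at the reactant end of the path, by 0.9 kcal/mol, which counts as about the same, both in electronic energy in the gas phase.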